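`[BH3-:9][O+:5]=[CH2:6]`

The bond to make is H9-C6 and the bond to break is B9-H9, in the reaction `[BH3-:9][O+:5]=[CH2:6]>>[BH2:9][O:5][CH3:6]`. As drawn, from left to right, this step is a hydride shift from boron to carbon in the Lewis adduct of a borane and a carbonyl compound.

Read atom by atom, the two sides differ as follows. On the left, B9 carries three hydrogens, H9 among them, along with a bond to O5, and it bears a formal negative charge. O5 bears a formal positive charge and is joined to C6 by a double bond. C6 carries two hydrogens. On the right, neither formal charge remains: B9 carries two hydrogens and its bond to O5, O5 has single bonds to B9 and C6, and C6 carries three hydrogens, the former H9 among them.

C6-O5 drops to a single bond. B9-O5 is drawn single on both sides. The heavy atoms form an open chain on both sides, boron, oxygen, carbon, and no ring appears in either drawing. H9 starts on B9 and ends on C6, two atoms joined only through O5, so the hydrogen has to cross the chain from one end to the other.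

The atoms to watch along the path are therefore H9, B9 and C6. Two conventions come with the calculation. Unless something else is named, an energy here is an electronic energy at B3LYP-D3(BJ)/def2-SVP in the gas phase, and a barrier is counted from the minimum at the reactant end of the path. Bond orders are Wiberg bond orders in the IAO basis.

Where along the path does the transition state lie? The transition state lies at 5% of the stretch of the path in which the bonds change. Now H9 with its two partners, C6 and B9: at 5% of the stretch of the path in which the bonds change the electronic energy at B3LYP-D3(BJ)/def2-SVP in the gas phase is 16.0 kcal/mol above the minimum at the reactant end of the path, with H9-C6 at 2.14 Å (bond order 0.05), B9-H9 at 1.24 Å (0.89).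

How high is the barrier that H9 has to pass on its way from B9 to C6? The calculation finds a barrier of 16.0 kcal/mol in electronic energy above the minimum at the reactant end of the path at B3LYP-D3(BJ)/def2-SVP in the gas phase. Right beside it stands a barrier of 14.2 kcal/mol in electronic energy above the minimum at the reactant end of the path at ωB97M-V/def2-TZVP//B3LYP-D3(BJ)/def2-SVP in the gas phase.

Judged by the bond changes themselves, where does the transition state stand between the two ends? Judged by how far the bond changes have come at the transition state, 7% on average (under 40% early, over 60% late), the transition state is early; the per cent of the stretch says where it lies on the way, which is another measure. Along the path the bonds change in one stage.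

Once more the atom to look at is H9, with its partners C6 and B9: at 73% of the stretch of the path in which the bonds change the electronic energy at B3LYP-D3(BJ)/def2-SVP in the gas phase is 15.6 kcal/mol below the minimum at the reactant end of the path, with H9-C6 at 1.15 Å (bond order 0.75), B9-H9 at 1.65 Å (0.15). At 73% of that stretch the path is not yet at its end: the energy there lies 29.8 kcal/mol above the minimum at the product end of the path. For the step as drawn, the calculation finds a -45.4 kcal/mol reaction energy in electronic energy between the minima at the two ends of the path at B3LYP-D3(BJ)/def2-SVP in the gas phase.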